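Two bonds have to be made in `C/[N+:3]([CH2-:5])=[CH:1]/C.C[C:4](C)=[CH:2]C(F)(F)F>>C[N:3]1[CH2:5][C:4](C)(C)[C@@H:2](C(F)(F)F)[C@@H:1]1C`: C1-C2 and C5-C4. No bond has to break. Two drawn double bonds are spent on this: C1-N3 drops to a single bond, and C2-C4 drops to a single bond. As drawn, from left to right, this step is a 1,3-dipolar cycloaddition of an azomethine ylide to an alkene.

Take nothing on trust, and read the atoms one at a time. In `C/[N+:3]([CH2-:5])=[CH:1]/C`, N3 bears the formal positive charge and a methyl group, C5 is a methylene end with the formal negative charge, and C1 carries a hydrogen and a methyl group. In `C[C:4](C)=[CH:2]C(F)(F)F`, C4 carries two methyl groups, while C2 carries a hydrogen and the trifluoromethyl group. C1 and C5 are both bonded to N3; C2 and C4 are the two carbons of the alkene double bond. The new links pair C1 with C2 and C5 with C4, so the ring of `C[C@H:1]1[C@H:2](C(F)(F)F)[C:4](C)(C)[CH2:5][N:3]1C` has five atoms: N3, C1, C2, C4 and C5. Both formal charges of the ylide are gone there, N3 keeps its methyl group, and C4 keeps both of its own. C1 and C2 each carry a drawn configuration in that ring. The transition state has an endo shape, the reference group being the trifluoromethyl group, and its reacting atoms form a ring of five atoms.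

The drawing names the atoms; it gives no height and no place on the path for the top of the climb. For those, only the calculation can speak. Unless the sentence names something else, read every energy as electronic energy at B3LYP-D3(BJ)/def2-SVP in the gas phase and every barrier as measured from the complex of the two partners. By bond order is meant the Wiberg bond order in the IAO basis.

How far is C1 from C2, and C5 from C4, near the start of the stretch? At 1% of the stretch of the path in which the bonds change, the electronic energy at B3LYP-D3(BJ)/def2-SVP in the gas phase is 1.5 kcal/mol above the complex of the two partners, with C1-C2 at 2.87 Å (bond order 0.06), C5-C4 at 2.90 Å (0.07).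

Where, then, does the transition state lie? The transition state lies at 34% of the stretch of the path in which the bonds change.

How high is it? Here the calculation gives a barrier that comes to 3.8 kcal/mol in electronic energy above the complex of the two partners at B3LYP-D3(BJ)/def2-SVP in the gas phase. Beside it stands a barrier that comes to 6.1 kcal/mol in electronic energy above the complex of the two partners at ωB97M-V/def2-TZVP//B3LYP-D3(BJ)/def2-SVP in the gas phase.

How far have the two forming bonds, C1-C2 and C5-C4, come at that point? At the transition state the two forming bonds stand, on average, at 22% of their change in bond order; under 40% counts as early and over 60% as late, so it is early; the per cent of the stretch measures something else, the place on the way. Along the path the bonds change in one stage.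

Now to the atoms at the close of the stretch: how do C1-C2 and C5-C4 stand there? At 100% of the stretch of the path in which the bonds change, the electronic energy at B3LYP-D3(BJ)/def2-SVP in the gas phase is 44.5 kcal/mol below the complex of the two partners, with C1-C2 at 1.67 Å (bond order 0.91), C5-C4 at 1.60 Å (0.94). The path goes on beyond the point at 100% of that stretch: the energy there is still 14.7 kcal/mol above the minimum at the product end of the path. The step as a whole has a -59.2 kcal/mol reaction energy in electronic energy between the minima at the two ends of the path at B3LYP-D3(BJ)/def2-SVP in the gas phase.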